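`C[C:9]1=[C:7](C2CCC2)[CH2:5][S:8](=O)(=O)[CH2:3]1>>C[C:9]([C:7](C1CCC1)=[CH2:5])=[CH2:3].O=[S:8]=O`

`C[C:9]1=[C:7](F)[CH2:5][S:8](=O)(=O)[CH2:3]1>>C[C:9]([C:7](F)=[CH2:5])=[CH2:3].O=[S:8]=O`

One class holds both reactions shown: taken from left to right as drawn, either one is a cheletropic loss of sulfur dioxide from a 3-sulfolene to a diene.

The single change between the two structures is the group on C7: a cyclobutyl ring in the cyclobutyl member, a fluorine atom in the fluoro member. The left-hand side of each reaction holds one molecule, a five-membered ring of C3, S8, C5, C7 and C9, with a double bond between C7 and C9 and two oxygen atoms on S8. The right-hand side holds two molecules: sulfur dioxide, made up of S8 and its two oxygen atoms, and an open-chain diene with the carbon sequence C3, C9, C7, C5. In both members, C5-S8 and C3-S8 break, and the ring is open. C5-C7 rises to a double bond. C9-C3 rises to a double bond. C7-C9 drops to a single bond. The changed group stands on C7 on both sides, and C7 is itself an atom whose bonds change, as an end of C5-C7 and of C7-C9. On the left-hand side, C7 is a ring carbon of the double bond; on the right-hand side, it is an inner carbon of the diene. C5, which is bonded to S8 on the left-hand side, is next to C7, and C9 stands between C7 and C3.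

A difference of 1.0 kcal/mol or less is too close to call; above that, the lower reaction energy is the more negative or less positive one; structures are not part of the comparison: reactants and products are those optimised at B3LYP-D3(BJ)/def2-SVP for both levels; neither the kind of energy nor the medium changes: each number is an electronic reaction energy in the gas phase; either member's reaction energy is a difference between the separate, relaxed molecules of the two sides: right-hand side less left-hand side. At B3LYP/def2-SVP, 4.1 kcal/mol is computed as the reaction energy of the cyclobutyl member, -1.2 kcal/mol as that of the fluoro member: a difference of 5.3 kcal/mol, and the fluoro member lies lower. The cyclobutyl member's reaction energy at B3LYP-D3(BJ)/def2-SVP amounts to 10.4 kcal/mol, the fluoro member's to 5.1 kcal/mol: the fluoro member is lower in reaction energy by 5.3 kcal/mol. Subtracting the cyclobutyl member's reaction energy from the fluoro member's gives the energy of a formal exchange: the fluoro member's reaction forwards, the cyclobutyl member's backwards. As the level changes, the cyclobutyl member's reaction energy shifts by +6.3 kcal/mol, the fluoro member's by +6.3 kcal/mol: the difference stays at -5.3 kcal/mol, the same to the tenth. Within the class (397 counted pairs from 293 reactions), 0.3 kcal/mol is the median size of a difference's change, 7.8 kcal/mol that of a reaction energy's shift; in eight pairs out of ten the change is 0.9 kcal/mol or less; ranking is possible at B3LYP/def2-SVP for 300 pairs: at B3LYP-D3(BJ)/def2-SVP the ranking comes out the same in 284, opposite in none, too close to call in 16; that count includes this pair. Looking ahead to the next pair of this class, the difference at B3LYP-D3(BJ)/def2-SVP can be put equal to the one at B3LYP/def2-SVP, a rule that is off by 0.9 kcal/mol or less eight times out of ten; of the 300 ranked pairs the ranking survives in 284; the 0.3 kcal/mol of a difference compares with 7.8 kcal/mol for a reaction energy on its own: at least double; the counts compare one setting with the other and give no verdict on either level. The rule holds exactly here: the difference is the same to the tenth at both settings; the ranking is the same both times: the fluoro member lies lower at B3LYP/def2-SVP and at B3LYP-D3(BJ)/def2-SVP.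

How often such an estimate holds was counted on some computed cases of the class; for further cases it may hold less often.

On the same geometries the more reliable ωB97M-V/def2-TZVP gives reaction energies of +19.4 kcal/mol for the cyclobutyl member and +15.1 kcal/mol for the fluoro member.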